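The bonds to make and break stand in `FC(F)(F)/[CH:2]=[CH:10]/[CH:9]=[CH:4]\[CH:11]=[CH:6]/[CH2:1]C(F)(F)F>>FC(F)(F)[CH2:2]\[CH:10]=[CH:9]/[CH:4]=[CH:11]\[CH:6]=[CH:1]/C(F)(F)F`: H1-C2 forms, H1-C1 breaks. As drawn, from left to right, this step is a [1,7]-sigmatropic hydrogen shift.

The reactant `FC(F)(F)/[CH:2]=[CH:10]/[CH:9]=[CH:4]\[CH:11]=[CH:6]/[CH2:1]C(F)(F)F` is an open chain of seven carbons, C2, C10, C9, C4, C11, C6 and C1 in that order, with a trifluoromethyl group on each terminal carbon and no ring anywhere. Three double bonds are drawn in it: C10-C2, C4-C9 and C6-C11. The single bonds C9-C10 and C11-C4 stand between them, so the six carbons from C2 to C6 make up a conjugated triene. As drawn, C10-C2 is trans, while C4-C9 and C6-C11 are cis.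

The two reacting carbons differ in the reactant. C1 is the one saturated carbon of the chain, a methylene carbon bearing H1, a second hydrogen, its trifluoromethyl group and C6. C2 is an alkene carbon bearing one hydrogen, its trifluoromethyl group and C10. The five carbons between them, counting C6, each bear one hydrogen, and none of these five is a reacting end.

With H1 passing from C1 to C2, every bond along the chain between these two atoms changes its order. C10-C2 drops to a single bond, C4-C9 drops to a single bond, and C6-C11 drops to a single bond. C1-C6 rises to a double bond, C11-C4 rises to a double bond, and C9-C10 rises to a double bond.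

The product is `FC(F)(F)\[CH:1]=[CH:6]/[CH:11]=[CH:4]\[CH:9]=[CH:10]/[CH2:2]C(F)(F)F`. Its new triene runs from C10 to C1, and all three of its double bonds are cis as drawn. C2 is now the methylene carbon, bearing the former H1, while C1 bears one hydrogen. Read from the other end, the product has the connectivity of the reactant; the two differ in the double bond next to the alkene-bound trifluoromethyl group, trans in the reactant and cis in the product.

B3LYP-D3(BJ)/def2-SVP for energies, geometries and harmonic frequencies alike, an ideal gas at 298.15 K and 1 atm; in this class one molecule passes through the saddle point, and barriers count from the reactant at its lowest located minimum. A Gibbs free energy of activation adds to the electronic barrier the changes in zero-point energy, thermal enthalpy and, times minus the temperature, entropy. This reaction's barrier: 26.5 kcal/mol in electronic energy, 26.0 kcal/mol in free energy; the correction is -0.5 kcal/mol. Four in five of 333 counted reactions of the class show a correction from -1.4 kcal/mol to 0.0 kcal/mol, median -0.6 kcal/mol; here it lies inside that range. A margin of 0.8 kcal/mol around the electronic barrier less 0.6 kcal/mol took in at least four in five of these reactions: keep it for a further reaction. 26.5 kcal/mol less 0.6 kcal/mol leaves 25.9 kcal/mol; computed: 26.0 kcal/mol; the gap, 0.1 kcal/mol, lies inside the margin. B3LYP-D3(BJ)/def2-SVP puts this step's electronic barrier too low: on the same geometries ωB97M-V/def2-TZVP gives 34.4 kcal/mol.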